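Let us start with what the board shows. Here is the trifluoromethyl member, `CC[C:2](=[O:4])/[C:6](=[C:9](/C)[O:8][C:7](C)=O)C(F)(F)F`, and beside it the fluoro member, `CC[C:2](=[O:4])/[C:6](F)=[C:9](/C)[O:8][C:7](C)=O`. In both, C7 is the acetyl carbon, attached to O8, and O8 sits on C9, which bears a methyl group. C9 is double-bonded to C6, and C6 is joined to C2, the ketone carbon, which bears the ethyl group and O4. The step moves the acetyl group across this chain: O4-C7 forms and O8-C7 breaks. Along the chain, C2-C6 rises to a double bond and C9-O8 rises to a double bond. O4-C2 drops to a single bond, and so does C6-C9.

The one change sits on C6: a trifluoromethyl group in one member, a fluorine atom in the other. C6 forms and breaks no bond itself; its neighbours are C2 and C9.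

What should this group do? The forecaster reasoned that the chain from O4 to O8 would have to flatten at the saddle point, with the group on C6 wedged between the ethyl and methyl groups. It thought that a fluorine atom would tolerate this, and that a trifluoromethyl group would resist it. The forecaster argued that fluorine would donate a lone pair and help O4 reach C7, whereas the trifluoromethyl group would drain O4. The forecaster concluded that the fluoro member would have the lower barrier, and it guessed a size for that gap.

What follows is electronic energy at ωB97M-V/def2-TZVP on geometries from B3LYP-D3(BJ)/def2-SVP in the gas phase wherever nothing else is named, with each barrier counted from the reactant at its lowest located minimum. On the ordering of the two barriers, the blind forecast that the fluoro member would have the lower barrier does not hold: the barrier in electronic energy above the reactant at its lowest located minimum at ωB97M-V/def2-TZVP//B3LYP-D3(BJ)/def2-SVP in the gas phase for the trifluoromethyl member, 11.7 kcal/mol, is lower than that for the fluoro member, 18.0 kcal/mol. Between the two members, the barrier in electronic energy above the reactant at its lowest located minimum at ωB97M-V/def2-TZVP//B3LYP-D3(BJ)/def2-SVP in the gas phase of the fluoro member lies 6.3 kcal/mol above that of the trifluoromethyl member. The blind forecast of 2.5 kcal/mol for the gap by which the fluoro member would lie below the other, both barriers taken in electronic energy above the reactant at its lowest located minimum at ωB97M-V/def2-TZVP//B3LYP-D3(BJ)/def2-SVP in the gas phase, came out 8.8 kcal/mol too large.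

Now we go to the saddle point of each member. By bond order is meant the Wiberg bond order in the IAO basis, by charge the IAO charge, at B3LYP-D3(BJ)/def2-SVP. We take the forming bond O4-C7 and the breaking bond O8-C7, and the atoms at their ends. The two members are about the same in the share of its change in bond order that O4-C7 has made, the share of its change in bond order that O8-C7 has made, the charge on O8 and the charge on C7, all at the transition state. As for where the saddle point lies along the path, the transition state is central in both members.

O4 is the atom that receives C7. The trifluoromethyl member has O4 with a charge of -0.37 e at the transition state of the trifluoromethyl member, and the fluoro member has O4 with a charge of -0.39 e at the transition state of the fluoro member.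

Where does the step end? The reaction energy in electronic energy between the separate, relaxed molecules of the two sides at ωB97M-V/def2-TZVP//B3LYP-D3(BJ)/def2-SVP in the gas phase for the trifluoromethyl member, 0.1 kcal/mol, and that for the fluoro member, 0.4 kcal/mol, are about the same. We close with the two barriers once more: the barrier in electronic energy above the reactant at its lowest located minimum at B3LYP-D3(BJ)/def2-SVP in the gas phase for the fluoro member, 15.8 kcal/mol, is higher than that for the trifluoromethyl member, 10.1 kcal/mol.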